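`CCC[S@@:5](=O)[O:3][CH2:7][CH:9]=[C:1](C)C`

C1-S5 has to form and C7-O3 has to break in `CCC[S@@:5](=O)[O:3][CH2:7][CH:9]=[C:1](C)C>>CCC[S:5](=O)(=[O:3])[C:1](C)(C)[CH:9]=[CH2:7]`. The step drawn here, read from left to right, is a [2,3] rearrangement of an allyl sulfinate to an allyl sulfone. I read the structures. S5 carries the propyl chain and two oxygens, O3 among them. O3 is bonded to the methylene carbon C7. C7 is bonded to C9, and C9 is double-bonded to C1, which bears two methyl groups. C9-C7 rises to a double bond. C1-C9 drops to a single bond. O3-S5 rises to a double bond. At the transition state, the reacting atoms S5, O3, C7, C9 and C1 form a ring of five atoms.

How high is the saddle point between the two ends? Which number do I call the barrier, with the kind of energy and the zero both open?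

I fix my terms now: the setting, unless another is named: electronic energy, ωB97M-V/def2-TZVP//B3LYP-D3(BJ)/def2-SVP, the gas phase, with a barrier measured from the reactant at its lowest located minimum. In the calculation, the step has a barrier that comes to 33.7 kcal/mol above the reactant at its lowest located minimum, in electronic energy at ωB97M-V/def2-TZVP//B3LYP-D3(BJ)/def2-SVP in the gas phase.

Now I go through the kinds of energy, one at a time. The computed step has a barrier that comes to 32.2 kcal/mol above the reactant at its lowest located minimum, in electronic energy with zero-point energy at ωB97M-V/def2-TZVP//B3LYP-D3(BJ)/def2-SVP in the gas phase. At B3LYP-D3(BJ)/def2-SVP in the gas phase, electronic energy with zero-point energy in place of electronic energy lowers the barrier, counted from the reactant at its lowest located minimum, by 1.5 kcal/mol.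

Enthalpy is my next stop. The step shows a barrier that comes to 31.9 kcal/mol above the reactant at its lowest located minimum, in enthalpy at ωB97M-V/def2-TZVP//B3LYP-D3(BJ)/def2-SVP in the gas phase. At B3LYP-D3(BJ)/def2-SVP in the gas phase, enthalpy in place of electronic energy lowers the barrier, counted from the reactant at its lowest located minimum, by 1.8 kcal/mol.

Now free energy. The free energy of activation is the difference in Gibbs free energy between the transition state and the reactant, the quantity that enters the rate of the step. The step shows a barrier that comes to 33.5 kcal/mol above the reactant at its lowest located minimum, in free energy (harmonic, 1 atm) at ωB97M-V/def2-TZVP//B3LYP-D3(BJ)/def2-SVP in the gas phase. At B3LYP-D3(BJ)/def2-SVP in the gas phase, free energy (harmonic, 1 atm) in place of electronic energy moves the barrier, counted from the reactant at its lowest located minimum, by 0.2 kcal/mol: the two values count as about the same.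

The treatment of the low modes is next. The step then has a barrier that comes to 32.8 kcal/mol above the reactant at its lowest located minimum, in free energy (low modes after Grimme, 1 atm) at ωB97M-V/def2-TZVP//B3LYP-D3(BJ)/def2-SVP in the gas phase. At B3LYP-D3(BJ)/def2-SVP in the gas phase, free energy (low modes after Grimme, 1 atm) in place of electronic energy moves the barrier, counted from the reactant at its lowest located minimum, by 0.9 kcal/mol: the two values count as about the same.

I change the standard state. The step now has a barrier that comes to 33.5 kcal/mol above the reactant at its lowest located minimum, in free energy (harmonic, 1 M) at ωB97M-V/def2-TZVP//B3LYP-D3(BJ)/def2-SVP in the gas phase. At B3LYP-D3(BJ)/def2-SVP in the gas phase, free energy (harmonic, 1 M) in place of electronic energy moves the barrier, counted from the reactant at its lowest located minimum, by 0.2 kcal/mol: the two values count as about the same. With the low modes treated again, I write down a barrier that comes to 32.8 kcal/mol above the reactant at its lowest located minimum, in free energy (low modes after Grimme, 1 M) at ωB97M-V/def2-TZVP//B3LYP-D3(BJ)/def2-SVP in the gas phase. At B3LYP-D3(BJ)/def2-SVP in the gas phase, free energy (low modes after Grimme, 1 M) in place of electronic energy moves the barrier, counted from the reactant at its lowest located minimum, by 0.9 kcal/mol: the two values count as about the same.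

Where does the count begin? One molecule goes in, so there are no separated partners and no complex to weigh. So far my zero has been the reactant at its lowest located minimum. The minimum at the reactant end of the path is a starting point of its own. From there, the step has a barrier that comes to 33.9 kcal/mol above the minimum at the reactant end of the path, in electronic energy at ωB97M-V/def2-TZVP//B3LYP-D3(BJ)/def2-SVP in the gas phase.

Where does the step lead? The path shows a 7.8 kcal/mol reaction energy between the minima at the two ends of the path, in electronic energy at B3LYP-D3(BJ)/def2-SVP in the gas phase. The step closes with a -5.2 kcal/mol reaction energy between the minima at the two ends of the path, in electronic energy at ωB97M-V/def2-TZVP//B3LYP-D3(BJ)/def2-SVP in the gas phase.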